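Ethyl member: `CC[C:5](=[CH2:2])[CH:8]=[O:3].C1[CH:9]=[CH:1]1>>CC[C:5]1=[CH:8][O:3][C@@H:1]2C[C@@H:9]2[CH2:2]1`

Fluoro member: `F[C:5](=[CH2:2])[CH:8]=[O:3].C1[CH:9]=[CH:1]1>>F[C:5]1=[CH:8][O:3][C@@H:1]2C[C@@H:9]2[CH2:2]1`

The two reactions shown share their class: either one, taken from left to right as drawn, is a hetero-Diels-Alder reaction of a heterodiene with an alkene.

The one change between the two: C5 bears an ethyl group in the ethyl member and a fluorine atom in the fluoro member. On the left-hand side of both reactions stand two molecules. One is an unsaturated aldehyde, with double bonds at C2-C5 and C8-O3 and a single bond at C5-C8. The other is cyclopropene, with its double bond at C9-C1. The right-hand side is one bicyclic molecule: a six-membered ring of O3, C8, C5, C2, C9 and C1, fused at C9-C1 to a three-membered ring. The new bonds are C2-C9 and O3-C1. C2-C5, C8-O3 and C9-C1 each drop to a single bond, and C5-C8 rises to a double bond. On both sides the group sits on C5, itself an atom whose bonds change, and C5 is next to C2, which carries one of the new bonds.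

Two reaction energies within 1.0 kcal/mol of each other are too close to call; otherwise the more negative one is named as the lower; for both members the reaction energy is taken between the separate, relaxed molecules of the two sides, right-hand side less left-hand side; structures are not part of the comparison: reactants and products are those optimised at B3LYP-D3(BJ)/def2-SVP for both levels; the reaction energies compared are electronic ones, for the gas phase.

For the reaction energy at B3LYP-D3(BJ)/def2-SVP the calculation returns -54.7 kcal/mol for the ethyl member and -55.6 kcal/mol for the fluoro member; neither is named as the lower, since 0.9 kcal/mol is too close to call.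

The reaction energies at ωB97M-V/def2-TZVP are -53.3 kcal/mol (the ethyl member) and -54.4 kcal/mol (the fluoro member); the fluoro member's reaction energy is the lower of the two, by 1.1 kcal/mol.

On paper, the fluoro member's reaction forwards and the ethyl member's backwards add up to an exchange, whose energy is the fluoro member's reaction energy less the ethyl member's.

Putting ωB97M-V/def2-TZVP in place of B3LYP-D3(BJ)/def2-SVP shifts the ethyl member's reaction energy by +1.4 kcal/mol and the fluoro member's by +1.2 kcal/mol; the difference between the two changes by 0.2 kcal/mol, from -0.9 kcal/mol to -1.1 kcal/mol.

For this class the count runs over 112 pairs, which draw on 141 reactions: a reaction energy shifts by 0.7 kcal/mol in the median, a difference by 0.2 kcal/mol (sizes only); eight in ten differences change by 0.6 kcal/mol at most; 76 pairs can be ranked at B3LYP-D3(BJ)/def2-SVP, and at ωB97M-V/def2-TZVP the ranking is unchanged in 74, reversed in none and lost, as too close, in 2; this pair was itself counted.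

Given a further pair from this class, take the difference at ωB97M-V/def2-TZVP to be its value at B3LYP-D3(BJ)/def2-SVP: within 0.6 kcal/mol of that value eight times out of ten; the lower member stays the lower in 74 of 76 pairs that can be ranked; the 0.2 kcal/mol of a difference compares with 0.7 kcal/mol for a reaction energy on its own: at least double; the accuracy of either level is not what these counts test.

For this pair the rule is off by 0.2 kcal/mol, a miss within the 0.6 kcal/mol that covers eight pairs in ten; at B3LYP-D3(BJ)/def2-SVP no lower member can be named, while at ωB97M-V/def2-TZVP the fluoro member lies lower.

How often such an estimate holds was counted on some computed cases of the class; for further cases it may hold less often.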